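Two bonds have to be made in `Br/[CH:6]=[CH:4]/[CH:2]=[CH2:9].Clc1ccccc1[CH:5]=[O:3]>>Clc1ccccc1[C@H:5]1[CH2:9][CH:2]=[CH:4][C@@H:6](Br)[O:3]1`: C9-C5 forms between the methylene end of the diene and the carbonyl carbon, and C6-O3 forms between the bromine-bearing end of the diene and the carbonyl oxygen. The drawn structures also demand changes in bonds that already exist: C5-O3 drops to a single bond, C9-C2 and C4-C6 each drop to a single bond, and C2-C4 rises to a double bond. The new ring runs through O3, C5, C9, C2, C4 and C6, with bromine on C6 and the chlorine-bearing aryl ring on C5. As drawn, from left to right, this step is a hetero-Diels-Alder reaction of a diene with a heterodienophile. The saddle point of this path is endo, and its reacting atoms form a ring of six atoms.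

One saddle point can be quoted as several barriers, all of them correct. From which starting point is the barrier counted, how far apart do the possible zeros lie, what does each level give on the same structures, and what happens when a continuum surrounds them? A first number needs a convention. What follows is electronic energy at ωB97M-V/def2-TZVP on geometries from B3LYP-D3(BJ)/def2-SVP in the gas phase, with each barrier counted from the separated molecules, wherever nothing else is named. On this footing, the endo saddle point carries a barrier that comes to 22.2 kcal/mol in electronic energy above the separated molecules at ωB97M-V/def2-TZVP//B3LYP-D3(BJ)/def2-SVP in the gas phase.

The two partners also form a complex at the reactant end of the path, and that minimum is a starting point of its own. From there, the same saddle point carries a barrier that comes to 26.2 kcal/mol in electronic energy above the complex of the two partners at ωB97M-V/def2-TZVP//B3LYP-D3(BJ)/def2-SVP in the gas phase. How far apart do the two zeros lie at the level of the geometries? Counted from the complex of the two partners the barrier in electronic energy at B3LYP-D3(BJ)/def2-SVP in the gas phase is 5.9 kcal/mol higher than counted from the separated molecules. The depth of the complex is no sharp number here: in a double-zeta basis close partners borrow each other's basis functions, and that lowers both the complex and the transition state by a few kcal/mol against the separated molecules.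

The next question concerns the method, with every structure held fixed. What does each level make of the same saddle point and the same minima? Level after level on the same structures (the saddle point and the minima on both sides, from B3LYP-D3(BJ)/def2-SVP), the barrier in electronic energy above the separated molecules in the gas phase reads 17.8 kcal/mol at B3LYP-D3(BJ)/def2-SVP, 28.3 kcal/mol at B3LYP/6-31G(d), 21.1 kcal/mol at ωB97X-D/def2-SVP and 22.2 kcal/mol at ωB97M-V/def2-TZVP. Set against the level of the geometries, the first of the other functionals stands out in this way: with B3LYP-D3(BJ)/def2-SVP as the reference, B3LYP/6-31G(d)//B3LYP-D3(BJ)/def2-SVP gives a barrier, counted from the separated molecules, that is 10.5 kcal/mol higher, in electronic energy in the gas phase. The same comparison continues with a further functional: with B3LYP-D3(BJ)/def2-SVP as the reference, ωB97X-D/def2-SVP//B3LYP-D3(BJ)/def2-SVP gives a barrier, counted from the separated molecules, that is 3.3 kcal/mol higher, in electronic energy in the gas phase.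

The medium comes last, and four continuum treatments are available. For the first of them, going from the gas phase to a conductor-like polarizable continuum model of acetonitrile at B3LYP-D3(BJ)/def2-SVP, in electronic energy, raises the barrier, counted from the separated molecules, by 1.3 kcal/mol. For the second, going from the gas phase to the SMD (solvation model based on density) continuum model of acetonitrile at B3LYP-D3(BJ)/def2-SVP, in electronic energy, moves the barrier, counted from the separated molecules, by 0.9 kcal/mol: the two values count as about the same. The remaining two treatments complete the comparison. In the third, going from the gas phase to a conductor-like polarizable continuum model of toluene at B3LYP-D3(BJ)/def2-SVP, in electronic energy, moves the barrier, counted from the separated molecules, by 0.7 kcal/mol: the two values count as about the same. In the fourth, going from the gas phase to the SMD (solvation model based on density) continuum model of toluene at B3LYP-D3(BJ)/def2-SVP, in electronic energy, moves the barrier, counted from the separated molecules, by 1.0 kcal/mol: the two values count as about the same.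

Where does the step lead, once the ring has closed? The path has a reaction energy that comes to -20.2 kcal/mol in electronic energy between the minima at the two ends of the path at ωB97M-V/def2-TZVP//B3LYP-D3(BJ)/def2-SVP in the gas phase. It also shows a reaction energy that comes to -18.4 kcal/mol in electronic energy between the minima at the two ends of the path at B3LYP-D3(BJ)/def2-SVP in the gas phase.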